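In `[CH:1]#[N+:4][CH2-:2].C[C:6](C1CCCC1)=[CH2:5]>>C[C@@:6]1(C2CCCC2)[CH:1]=[N:4][CH2:2][CH2:5]1`, the bonds to be made are C1-C6 and C2-C5, and none is broken outright. As drawn, from left to right, this step is a 1,3-dipolar cycloaddition of a nitrile ylide to an alkene. The ylide is a chain of three heavy atoms. C1 carries one hydrogen and is joined by a triple bond to N4, which bears the formal positive charge. N4 is joined by a single bond to C2, a methylene end with the formal negative charge. The alkene has a methylene end at C5, doubly bonded to C6, and C6 carries a methyl group and a cyclopentyl group. The two ends of the ylide chain, C1 and C2, therefore meet the substituted carbon C6 and the methylene carbon C5 respectively. C6-C5 drops to a single bond, and the triple bond from C1 to N4 becomes a double bond. The product carries neither formal charge. New in it is a five-membered ring of C1, N4, C2, C5 and C6. C6 is now a stereocentre bonded to four carbons: the methyl carbon, a cyclopentyl carbon, C1 and C5. C1 now bears one hydrogen, C6 and a double bond to N4, and C2 and C5 are adjacent methylene groups. One level throughout, B3LYP-D3(BJ)/def2-SVP, geometries and harmonic frequencies included; 298.15 K, ideal gases at 1 atm each; in this class two molecules meet at the saddle point; each barrier is taken from the separated molecules. To the electronic barrier are added the changes in zero-point energy and thermal enthalpy and the entropy term, which is minus the temperature times the change in entropy. This step's barrier is 6.8 kcal/mol in electronic energy and 20.4 kcal/mol in free energy: a correction of +13.6 kcal/mol. +13.0 kcal/mol is the entropy term by itself: where two molecules moved and turned freely, one unit does so at the saddle point, and the rest has become vibration. Four in five corrections among 250 counted steps of this class fall between +12.6 kcal/mol and +13.9 kcal/mol; the median is +13.2 kcal/mol; the step told here lies inside that range. Expect a further step's barrier in free energy to be its electronic barrier plus 13.2 kcal/mol, with a margin of 0.7 kcal/mol, as in at least four of five counted steps of the class. Applied here the rule yields 20.0 kcal/mol, the calculation 20.4 kcal/mol; that leaves 0.4 kcal/mol, which is inside the margin.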